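`CO/[C:6]([CH:11]=[CH2:9])=[CH:7]/[CH:3]=[CH:4]\[CH3:5]`

Notes to self: one starting structure, two hydrogen shifts. The molecule is `C=C/[C:6](OC)=[CH:7]\[CH:3]=[CH:4]/[CH3:5]`. Reading along the chain, C5 is a methyl carbon on the end, holding the hydrogen H5 that moves, and it sits on C4. C4-C3 is drawn as a double bond, C3-C7 as a single bond, and C7-C6 as a second double bond. C6 is the busy atom: it bears the methoxy group and a vinyl group. In the second path's labelling, the vinyl carbons are C11, attached to C6, and C9, the methylene end.

The fork is about where H5 lands. First path, the one-five hydrogen shift to Z-alkene: `C=C/[C:6](OC)=[CH:7]\[CH:3]=[CH:4]/[CH3:5]>>C=C[C@@H:6](OC)/[CH:7]=[CH:3]\[CH:4]=[CH2:5]`. H5-C5 breaks and H5-C6 forms. C5-C4 rises to a double bond and C3-C7 rises to a double bond, while C4-C3 drops to a single bond and C7-C6 drops to a single bond. In `[CH2:5]=[CH:4]/[CH:3]=[CH:7]\[C@@H:6](C=C)OC`, C6 is a saturated stereocentre carrying the former H5, the methoxy group, the vinyl group and the new diene chain.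

Second path, the one-seven hydrogen shift to EZ-alkenes: `CO/[C:6]([CH:11]=[CH2:9])=[CH:7]/[CH:3]=[CH:4]\[CH3:5]>>CO[C:6](=[CH:11]/[CH3:9])/[CH:7]=[CH:3]\[CH:4]=[CH2:5]`. H5-C5 breaks here as well, but H5-C9 forms. C5-C4, C3-C7 and C6-C11 each rise to a double bond, and C4-C3, C7-C6 and C11-C9 each drop to a single bond. In `[CH2:5]=[CH:4]/[CH:3]=[CH:7]\[C:6](=[CH:11]/[CH3:9])OC`, C6 still holds the methoxy group and a double bond, now to C11, and C9 is a methyl carbon.

The forecaster reasoned that the one-five shift would lose conjugation. It expected the methoxy group and the vinyl group to be cut off from the new diene on that path. For the one-seven shift the forecaster expected a conjugated product with the oxygen still on a trigonal carbon. The transition state should inherit part of that stabilization, it reasoned. The forecaster judged that the one-seven shift would have the distinctly lower barrier, and it guessed a definite size for the gap.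

Barriers next. The level is ωB97M-V/def2-TZVP//B3LYP-D3(BJ)/def2-SVP in the gas phase and the energies are given in electronic energy, unless something else is named; a barrier is counted from the reactant at its lowest located minimum. The blind forecast that the one-seven hydrogen shift to EZ-alkenes path would have the lower barrier holds: the barrier in electronic energy above the reactant at its lowest located minimum at ωB97M-V/def2-TZVP//B3LYP-D3(BJ)/def2-SVP in the gas phase on the one-five hydrogen shift to Z-alkene path, 45.2 kcal/mol, is higher than that on the one-seven hydrogen shift to EZ-alkenes path, 31.4 kcal/mol. As for the size of that gap, the blind forecast of 10.0 kcal/mol for the gap by which the one-seven hydrogen shift to EZ-alkenes path would lie below the other, both barriers taken in electronic energy above the reactant at its lowest located minimum at ωB97M-V/def2-TZVP//B3LYP-D3(BJ)/def2-SVP in the gas phase, came out 3.8 kcal/mol too small.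

With both paths on one scale, the one-seven hydrogen shift to EZ-alkenes path is favoured over the one-five hydrogen shift to Z-alkene path, of the paths computed, and the barrier in electronic energy above the reactant at its lowest located minimum at ωB97M-V/def2-TZVP//B3LYP-D3(BJ)/def2-SVP in the gas phase of the one-seven hydrogen shift to EZ-alkenes path lies 13.8 kcal/mol below that of the one-five hydrogen shift to Z-alkene path. The product sides come next: the reaction energy in electronic energy between the separate, relaxed molecules of the two sides at ωB97M-V/def2-TZVP//B3LYP-D3(BJ)/def2-SVP in the gas phase on the one-five hydrogen shift to Z-alkene path, 10.3 kcal/mol, is higher than that on the one-seven hydrogen shift to EZ-alkenes path, 2.5 kcal/mol.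

What do the two transition states look like? Charges are IAO charges and bond orders are Wiberg bond orders in the IAO basis, at B3LYP-D3(BJ)/def2-SVP. For the position along the path, the transition state is central in both paths. Set side by side, the two paths are about the same in the mean share of their change in bond order that the two forming and breaking bonds have made, the charge on C5 and the synchronicity, all at the transition state. Within the one-seven shift, the two contacts to the moving hydrogen can be compared: H5-C5 and H5-C9 are about equally far along at the transition state of the one-seven hydrogen shift to EZ-alkenes path.

The moving hydrogen itself is worth a look: the charge on H5 at the transition state of the one-five hydrogen shift to Z-alkene path, 0.11 e, is more negative than that at the transition state of the one-seven hydrogen shift to EZ-alkenes path, 0.15 e. Then the atom receiving it. On the first path that atom carries 0.13 e on C6 at the transition state of the one-five hydrogen shift to Z-alkene path. On the second path the receiving atom carries -0.32 e on C9 at the transition state of the one-seven hydrogen shift to EZ-alkenes path.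

Last, the second set of barriers: the barrier in electronic energy above the reactant at its lowest located minimum at B3LYP-D3(BJ)/def2-SVP in the gas phase on the one-five hydrogen shift to Z-alkene path, 44.0 kcal/mol, is higher than that on the one-seven hydrogen shift to EZ-alkenes path, 25.4 kcal/mol.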